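How far apart can two calculations put the barrier of a step like this one, and what do I allow for on the next one?

Begin with the groups on the reacting atoms in the reaction as drawn: `C/[N+:8]([O-:3])=[CH:7]/c1ccccc1F.C[C:6]#[CH:4]>>C[N:8]1[O:3][C:6](C)=[CH:4][C@@H:7]1c1ccccc1F`. The step drawn here, read from left to right, is a 1,3-dipolar cycloaddition of a nitrone to an alkyne.

Take the nitrone. N8 carries a methyl group and a formal positive charge. O3, joined to N8 by a single bond, carries the formal negative charge and has no other substituent. C7, joined to N8 by a double bond, carries one hydrogen and a phenyl ring with fluorine on the ring carbon next to the one bound to C7. The reacting atoms of this molecule are a chain of three: O3, N8, C7.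

The partner is propyne, and its triple bond joins C4 and C6. C4 is the terminal carbon and carries one hydrogen; C6 carries a methyl group. The two ends of the alkyne differ as drawn, as do the two ends of the nitrone, and the drawing pairs them in one way: C4 with C7, and C6 with O3.

Two bonds form. C7-C4 is a new bond between the carbon bearing the aryl ring and the carbon bearing hydrogen. O3-C6 is a new bond between the oxygen and the carbon bearing the methyl group. In the same step, C7-N8 drops to a single bond and C4-C6 drops to a double bond.

New in the product is a ring of five atoms, closed by those two bonds. N8 now bears no formal charge, O3 bears two ring bonds, and C7 is a stereocentre, drawn as one configuration, with its hydrogen and its aryl ring.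

Both barriers are electronic energies in the gas phase, counted from the separated molecules, on geometries from B3LYP-D3(BJ)/def2-SVP. +3.7 kcal/mol: by so much this step's barrier moves from B3LYP-D3(BJ)/def2-SVP, 11.7 kcal/mol, to ωB97M-V/def2-TZVP, 15.4 kcal/mol. The 194 steps of its class computed alike show +4.8 kcal/mol in the median for that change, eight of ten between +3.5 kcal/mol and +5.6 kcal/mol: this step lies inside that span. For a next step of this class computed alike: add the class's median to the barrier at B3LYP-D3(BJ)/def2-SVP and allow for 1.3 kcal/mol: in eight of ten or more of these steps the sum lay that near the barrier at ωB97M-V/def2-TZVP. On this step itself 11.7 kcal/mol with the median added gives 16.5 kcal/mol, 1.1 kcal/mol from the 15.4 kcal/mol at ωB97M-V/def2-TZVP: within that allowance; taken as it is, the barrier at B3LYP-D3(BJ)/def2-SVP misses that at ωB97M-V/def2-TZVP by 3.7 kcal/mol; this step is itself among the 194 steps counted.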